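`c1cc(ccc1)COC(N1[C@H](c2c[c:2](ccc2)[C@@H:3]2[NH:7][CH2:8][CH2:9][N:1]([CH2:5]CC)[CH2:6]2)COCC1)=O`

Every bond stays in place across this step, and the morpholine ring with its benzyl carbamate, the benzene ring joining it to the piperazine, and the propyl group on N1 all keep their connections. Here is the molecule: `c1cc(ccc1)COC(N1[C@H](c2c[c:2](ccc2)[C@@H:3]2[NH:7][CH2:8][CH2:9][N:1]([CH2:5]CC)[CH2:6]2)COCC1)=O`. The part that moves is the ring itself, read around from C9 through C8, N7, C3 and C6 to N1, with the benzene ring attached to C3 through C2 and the propyl chain starting from N1 at C5. The motion is a piperazine ring passing out of its chair. H7 on N7 is equatorial, C2 on C3 is equatorial and C5 on N1 is axial in the starting chair. The structures and energies were taken from a neural network potential, OrbMol v2. A chair with an axial group need not be the lower of the ring's two chairs.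

Working from the drawing alone, the forecaster judged that the starting chair was not the best chair, as the propyl group on N1 made contacts across the ring with the hydrogen on C3 and, the forecaster mistakenly thought, with the lone pair side near N7 and C8; that second contact is really with the axial hydrogen on C8. That cost already lay inside the zero of energy, the forecaster reasoned, and leaving the chair ought to release part of it as the propyl group swung into roomier space. The aryl group on C3 was taken to lose its comfortable position in the twist-boat and to pay a little through contact with ring hydrogens. The morpholine carbamate was treated as a spectator, offering at most weak dispersion contacts. The ring nitrogens were thought to cut the torsional cost against an all-carbon ring, with fewer eclipsed hydrogens and soft hinges at the nitrogen centres. The forecaster therefore began from the all-carbon ring, trimmed its figures for a piperazine, and subtracted the axial relief, partly offset by the aryl cost and lone-pair eclipsing.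

Now for the calculation. The potential approximates ωB97M-V with def2-TZVPD. The path was followed around the ring atoms from the start, over the top, to the end. A chair stands at the start and a twist-boat at the end. Gas-phase electronic energy is meant, measured from the starting minimum. The step costs a barrier of 9.5 kcal/mol. The path began from one starting conformer. On the barrier the forecaster offered 7.5 kcal/mol, which is 2.0 kcal/mol too low. The second minimum sits 6.4 kcal/mol above the first. That leaves 3.1 kcal/mol for the reverse step. The guess of 3.5 kcal/mol for end minus start proved 2.9 kcal/mol too low.

Look next at the ring as a whole, with C3 and C6 on one side between the nitrogens and C8 and C9 on the other. The total pucker of the ring reads 0.54 Å at the top, against 0.57 Å in the chair and 0.71 Å in the twist-boat. N7 carries H7 and N1 carries C5, and these are the atoms to watch. The sum of the three bond angles at N7 goes from about 330° in the chair to 344° at the top and to about 335° in the twist-boat. At the top the angle sum at N1 comes to 337°; it is about 340° in the chair and about 340° in the twist-boat. This is the first leg of a ring inversion; the way on to the other chair was not computed.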